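In the reactant `C[C:9](=C[N:5]=[O:3])[CH3:6]` the carbon C9 is one end of a carbon-carbon double bond and carries two methyl groups, one of which is C6. The other end of that double bond is a methine carbon, and this carbon is bonded to the nitroso nitrogen N5, itself doubly bonded to O3. In the product `C/[C-:9]=C\[N+:5](=[O:3])[CH3:6]` the methyl group C6 sits on N5, which is drawn with a positive formal charge, and C9 is drawn with a negative formal charge and one remaining methyl group. As drawn, C6-C9 breaks and C6-N5 forms. No second molecule takes part.

From these structures the forecaster reasoned that the methyl group would have to pass through a bridged arrangement with partial bonds to both C9 and N5. It reasoned that N5 would not pull an alkyl group toward itself, since the nitrogen was thought to keep a lone pair and a double bond to oxygen. The charge-separated product was expected to lie above the neutral reactant, and the transition state was expected to be late for that reason. The forecaster argued that C6-C9 would have to loosen before N5 could bind the methyl group, so that the breaking was expected to run ahead of the forming. A charge-separated product and a bridged geometry should, in the forecaster's view, mean a very high barrier. The forecaster pictured a single stage through one transition state.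

Two conventions are needed to follow the path. On energies, energies are given in electronic energy at B3LYP-D3(BJ)/def2-SVP in the gas phase, unless something else is named, and a barrier is counted from the minimum at the reactant end of the path. On bonding, the bond orders are of Wiberg's kind, in the IAO basis.

The place to look is the methyl carbon C6 and its two contacts, to the carbon it leaves and to the nitrogen it joins. At the middle of the bond-changing stretch, 50% into the stretch of the path in which the bonds change, the electronic energy at B3LYP-D3(BJ)/def2-SVP in the gas phase stands at 87.0 kcal/mol above the minimum at the reactant end of the path; C6-N5 is 2.00 Å long (bond order 0.38), C6-C9 is 2.15 Å long (0.50). How are the two changes placed relative to each other? C6-C9 reaches half of its change at 48% of the stretch of the path in which the bonds change, and C6-N5 reaches half of its change at 58% of that stretch. On the sequence of the two bonds: the blind forecast that C6-C9 would change before C6-N5 along the path has the numbers leaning in its favour: they put C6-C9 ahead, though not by enough on every measure for a firm call.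

Where does the top of the profile lie? In the calculation, the transition state lies at 61% of the stretch of the path in which the bonds change. The blind forecast that the transition state would be late holds: judged by how far the bond changes have come, the transition state is late.

Beyond the top, the same two contacts of C6 are worth reading again close to the product end, along with the energy that remains there. In the computed path, 95% into the stretch of the path in which the bonds change, the electronic energy at B3LYP-D3(BJ)/def2-SVP in the gas phase stands at 75.3 kcal/mol above the minimum at the reactant end of the path; C6-N5 is 1.60 Å long (bond order 0.88), C6-C9 is 2.48 Å long (0.04). As to the shape of the path, the blind forecast that the path would run in one stage holds: along the path the bonds change in one stage.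

What remains is the height of the climb itself. The path's own level yields a barrier in electronic energy above the minimum at the reactant end of the path at B3LYP-D3(BJ)/def2-SVP in the gas phase that comes to 89.3 kcal/mol. A single-point evaluation on the same geometries yields a barrier in electronic energy above the minimum at the reactant end of the path at ωB97M-V/def2-TZVP//B3LYP-D3(BJ)/def2-SVP in the gas phase that comes to 93.9 kcal/mol. Regarding the height, the blind forecast of 58.0 kcal/mol for the barrier in electronic energy above the minimum at the reactant end of the path at B3LYP-D3(BJ)/def2-SVP in the gas phase was 31.3 kcal/mol too low.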